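Notes to self on `[CH2:9]=[CH:3][CH2:4][O:12][c:7]1[cH:11][cH:2][c:6](O)[cH:5][cH:10]1` going to `[CH2:4]=[CH:3][CH2:9][C@H:11]1[CH:2]=[C:6](O)[CH:5]=[CH:10][C:7]1=[O:12]`. Read the drawing first. O12 sits on ring carbon C7 and carries an allyl chain: the methylene C4, then C3, then the terminal alkene carbon C9. C11 is the ring carbon next to C7 and bears a hydrogen. Across the ring from the ether, C6 carries a hydroxyl group. In this step C11-C9 forms and O12-C4 breaks. C7-O12 rises to a double bond, C4-C3 rises to a double bond, and C3-C9 drops to a single bond. C11 ends up with four single bonds, so the ring is drawn as a dienone. The six atoms O12, C4, C3, C9, C11 and C7 make the ring of the transition state, a chair.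

What would one guess from the structures alone? The forecaster reasoned that the barrier pays for stretching the carbon-oxygen bond and for partly disturbing the ring's pi system. It expected the growing carbonyl and the new carbon-carbon bond to give some of that back. The forecaster thought the hydroxyl group would feed electron density to C11 (a mistake, as the group donates to the carbons ortho and para to it, and C11 is meta) and would trim the barrier of a plain aryl allyl ether. For the reaction energy, the forecaster argued that the gain from making a carbonyl should nearly cancel against the ring's lost stabilisation. It expected the enol-type conjugation of the hydroxyl group to help the dienone, so that the step would end slightly below the reactant.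

Convention before any energy: barriers are counted from the reactant at its lowest located minimum; unless something else is named they are given in electronic energy, in the gas phase, at ωB97M-V/def2-TZVP//B3LYP-D3(BJ)/def2-SVP. With that zero, the saddle point has a barrier in electronic energy above the reactant at its lowest located minimum at ωB97M-V/def2-TZVP//B3LYP-D3(BJ)/def2-SVP in the gas phase that comes to 39.0 kcal/mol. The blind forecast of 31.0 kcal/mol for the barrier in electronic energy above the reactant at its lowest located minimum at ωB97M-V/def2-TZVP//B3LYP-D3(BJ)/def2-SVP in the gas phase came out 8.0 kcal/mol too low. For the energy of the step itself, the blind forecast of -2.0 kcal/mol for the reaction energy in electronic energy between the separate, relaxed molecules of the two sides at ωB97M-V/def2-TZVP//B3LYP-D3(BJ)/def2-SVP in the gas phase came out 10.0 kcal/mol too low.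

Now the kinds of energy, one after another. Going from electronic energy to electronic energy with zero-point energy at B3LYP-D3(BJ)/def2-SVP in the gas phase lowers the barrier, counted from the reactant at its lowest located minimum, by 1.4 kcal/mol. The enthalpy of activation is the enthalpy difference between saddle point and reactant, meaning electronic energy plus zero-point and thermal terms. Going from electronic energy to enthalpy at B3LYP-D3(BJ)/def2-SVP in the gas phase lowers the barrier, counted from the reactant at its lowest located minimum, by 1.8 kcal/mol. The harmonic free energy comes next: going from electronic energy to free energy (harmonic, 1 atm) at B3LYP-D3(BJ)/def2-SVP in the gas phase moves the barrier, counted from the reactant at its lowest located minimum, by 0.1 kcal/mol, which counts as about the same. With the Grimme treatment and the molar standard state, the calculation gives a barrier in free energy (low modes after Grimme, 1 M) above the reactant at its lowest located minimum at ωB97M-V/def2-TZVP//B3LYP-D3(BJ)/def2-SVP in the gas phase that comes to 38.3 kcal/mol.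

Then the starting point of the count. Counting from the path's own end gives a barrier in electronic energy above the minimum at the reactant end of the path at ωB97M-V/def2-TZVP//B3LYP-D3(BJ)/def2-SVP in the gas phase that comes to 38.9 kcal/mol.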